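Let us begin with what the forecaster could see, and what it could not. It had the structures, the bonds that change, the level, the medium and the question, and it had no number from the calculation and no view of the saddle point. We put the same step on the board and stand where it stood, reading from left to right: `[CH2:8]=[N+:3]=[N-:9].C[C:6]#[C:1]c1ncco1>>C[C:6]1=[C:1](c2ncco2)[CH2:8][N:3]=[N:9]1`. As drawn, from left to right, this step is a 1,3-dipolar cycloaddition of a diazo compound to an alkyne. Partner A is `[CH2:8]=[N+:3]=[N-:9]`, which bears N3, C8 and N9, and partner B is `C[C:6]#[C:1]c1ncco1`, which bears C1 and C6.

Partner A is a chain of three atoms with N3 in the middle and C8 and N9 at its ends. Partner B has a methyl group on C6 and an oxazole ring on C1, and those two carbons share the triple bond. Two bonds form, C8-C1 and N9-C6, and they close a ring of five atoms in the product. C8-N3 drops to a single bond. C1-C6 is triple in partner B and double in the product.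

Now the forecaster's line of thought. The forecaster reasoned that both new bonds would form in a single step, though to unequal extents. It reasoned that C8 would act as the nucleophilic end of the dipole and would reach its partner first. The oxazole ring on C1 was thought to polarise the triple bond and to draw C8 toward C1, but that direction is probably mistaken, since this ring should make the far carbon, C6, the electrophilic one. The forecaster argued that the methyl group on C6 would slow the approach of N9 and would add to the barrier. It reasoned that the linear alkyne would have to bend toward the ring and that this bending would cost energy. The forecaster expected these costs to set the height of the barrier above the complex of the two partners. It expected a carbon-carbon contact clearly shorter than the nitrogen-carbon contact. It concluded that the forming bonds would still be long at the saddle point and that the transition state would therefore be early.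

We now leave the forecast and go to the calculation, taking the two forming contacts one at a time. The optimised structure has a C8-C1 distance of 2.23 Å at the transition state; the forecast of 2.20 Å for C8-C1 proved 0.03 Å too short, which counts as a hit. On the nitrogen side of the ring we read an N9-C6 distance of 2.40 Å. The forecast of 2.55 Å for N9-C6 proved 0.15 Å too long, which counts as a hit. For scale, the finished ring carries a C8-C1 distance of 1.49 Å at the product end of the path and an N9-C6 distance of 1.43 Å.

How high is the climb to that structure? What follows is electronic energy at ωB97M-V/def2-TZVP on geometries from B3LYP-D3(BJ)/def2-SVP in the gas phase, with each barrier counted from the complex of the two partners, wherever nothing else is named. The calculation gives a barrier of 17.8 kcal/mol above the complex of the two partners, in electronic energy at ωB97M-V/def2-TZVP//B3LYP-D3(BJ)/def2-SVP in the gas phase. The blind forecast of 19.0 kcal/mol for the barrier in electronic energy above the complex of the two partners at ωB97M-V/def2-TZVP//B3LYP-D3(BJ)/def2-SVP in the gas phase proved 1.2 kcal/mol too high, which counts as a hit. Past the saddle point lies the ring itself, with a reaction energy of -55.7 kcal/mol between the minima at the two ends of the path, in electronic energy at ωB97M-V/def2-TZVP//B3LYP-D3(BJ)/def2-SVP in the gas phase.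

How do the frontier orbitals of the two partners line up? The gap from the HOMO of partner A to the LUMO of partner B at B3LYP-D3(BJ)/def2-SVP, 5.1 eV, and the gap from the HOMO of partner B to the LUMO of partner A at B3LYP-D3(BJ)/def2-SVP, 5.0 eV, are about the same.

Next we look at the electrons. Charges are IAO charges and bond orders are Wiberg bond orders in the IAO basis, at B3LYP-D3(BJ)/def2-SVP. Turning to charge, partner A has given up 0.13 e of charge at the transition state, and partner B has taken up 0.13 e of charge at the transition state. The two forming bonds stand at C8-C1 with a bond order of 0.29 at the transition state and N9-C6 with a bond order of 0.23. In the bonds the partners brought with them we find C8-N3 with a bond order of 1.34, C1-C6 with a bond order of 2.42 and N3-N9 with a bond order of 2.30. Now for the progress of each forming bond: C8-C1 has covered 28% of the way to its product bond order, and N9-C6 has covered 20% of the way to its product bond order. The two forming bonds have made 24% of their change in bond order on average. Along the path the bonds change in one stage. Where, then, does the saddle point sit on the path? The blind forecast that the transition state would be early holds: the saddle point is early.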